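The trifluoromethyl member: `COC(=O)[N-:2]/[N+:1](C)=[N:3]/C.FC(F)(F)[C:5]#[CH:4]>>COC(=O)[N:2]1[N:1](C)[N:3](C)[CH:4]=[C:5]1C(F)(F)F`

The bromo member: `COC(=O)[N-:2]/[N+:1](C)=[N:3]/C.Br[C:5]#[CH:4]>>COC(=O)[N:2]1[N:1](C)[N:3](C)[CH:4]=[C:5]1Br`

Read from left to right, both reactions drawn here are of one class: each is a 1,3-dipolar cycloaddition of an azimine to an alkyne.

Both the trifluoromethyl member and the bromo member start from one and the same azimine, a chain of three nitrogen atoms. N1, the central atom, carries a methyl group and a formal positive charge. N2, at one end of the chain, carries the ester group and a formal negative charge. N3, at the other end, carries another methyl group and is joined to N1 by a double bond. The partner in each case is a terminal alkyne: C4 bears hydrogen, C5 bears the substituent, and C4-C5 is a triple bond. In both members the two ends of the azimine add across the alkyne: N3-C4 forms, N2-C5 forms, and no bond breaks as drawn. The N3-N1 double bond drops to a single bond, and C4-C5 becomes a double bond. The formal charges on N1 and N2 disappear. The one group that is changed is the substituent on C5: a trifluoromethyl group in the trifluoromethyl member, a bromine atom in the bromo member. It stands directly on C5, an atom that takes up one of the new bonds. Each product is a neutral ring of five atoms, N1, N2, N3, C4 and C5, with a double bond between C4 and C5. The changed group stays on C5, next to N2 in the ring, and the hydrogen stays on C4.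

The geometries come from the gas phase for both media; the barriers are given in electronic energy, all of them at B3LYP-D3(BJ)/def2-SVP; gaps of 1.0 kcal/mol or less are left uncalled; either member's barrier starts from the separated molecules. The trifluoromethyl member comes to a barrier of 3.8 kcal/mol in the gas phase, the bromo member to one of 6.4 kcal/mol; the trifluoromethyl member's is the lower by 2.6 kcal/mol. In a conductor-like polarizable continuum model of toluene, the trifluoromethyl member has a barrier of 6.0 kcal/mol and the bromo member one of 8.3 kcal/mol; the gap is 2.3 kcal/mol, and the lower barrier is the trifluoromethyl member's. The trifluoromethyl member's barrier moves by +2.2 kcal/mol from the gas phase to the conductor-like model of toluene, the bromo member's by +1.9 kcal/mol; taken as the bromo member's barrier less the trifluoromethyl member's, the gap is +2.6 kcal/mol in the gas phase and +2.3 kcal/mol in the conductor-like model of toluene, a move of 0.3 kcal/mol. With 532 pairs of 359 reactions of this class counted, the median size of a barrier's move is 2.0 kcal/mol, that of a gap's move 0.6 kcal/mol; 1.2 kcal/mol or less is the move of eight gaps in ten; 355 of the pairs have a gap that is called in the gas phase: in the conductor-like model of toluene the order is kept in 325 of these, turned round in 2 and too close to call in 28; this pair is one of those counted. With a further pair of the class in view, take the gap in the gas phase as the estimate of the gap in the conductor-like model of toluene, usually to within 1.2 kcal/mol; a single barrier is another matter: its median move, 2.0 kcal/mol, is at least twice the gap's, 0.6 kcal/mol; what is counted is what the change of medium does to a pair's gap, not the error of the continuum model. This pair's gap moves by 0.3 kcal/mol, within the allowance of 1.2 kcal/mol; the trifluoromethyl member has the lower barrier in the gas phase and in the conductor-like model of toluene alike: the order holds.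

How often such an estimate holds was counted on some computed cases of the class; for further cases it may hold less often.

With the geometries unchanged, a better level, ωB97M-V/def2-TZVP, gives gas-phase barriers of 10.8 kcal/mol for the trifluoromethyl member and 11.7 kcal/mol for the bromo member. By those values the two barriers are too close to rank. In toluene, by the same solvent shifts as above, they become 13.0 kcal/mol for the trifluoromethyl member and 13.6 kcal/mol for the bromo member, so there the two barriers are too close to rank.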